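Let us put the two structures on the board, `[H]/[N:4]=[C:9](/C)[C@H:7](N)[C:2](C)=O` on the left and `C[C:2](=O)[NH:4]/[C:9](C)=[CH:7]/N` on the right, and begin where the forecaster began. The forecaster thought of an acyl group handed from carbon to nitrogen within one molecule. It pictured the lone pair on the imine nitrogen as the nucleophile, and it pictured the carbonyl carbon as the electrophile. The forecaster reasoned that the carbon left by the acyl group would be helped by its amino group and by the double bond that appears next to it.

What we can read off the drawings ourselves is this. C2-C7 breaks and N4-C2 forms. N4-C9 drops to a single bond, and C9-C7 rises to a double bond. The four reacting atoms N4, C9, C7 and C2 make a ring of four at the transition state. Everything stays in one molecule.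

Next comes the forecaster's reasoning on the barrier. The forecaster judged the product to be the more stable side, since an amide would replace a ketone and an enamine would replace an imine. It reasoned that this should pull the transition state toward the reactant side. The forecaster argued against that pull that the small ring would force the nitrogen lone pair to come at the carbonyl carbon from an awkward angle. It reasoned that a plain carbon-carbon single bond would have to be stretched a good deal before any help from the enamine could appear. A high barrier was therefore expected, though the forecaster thought that the amino group and the growing amide would keep it below that of a bare hydrocarbon shift of the same kind.

On the geometry the forecaster expected both bonds to be partly changed to like degrees. It expected the forming bond to nitrogen to be only slightly shorter than the stretched carbon-carbon bond. The forecaster concluded that the transition state would be central, because the ring should need both changes at once.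

We turn to the calculation, geometry before energy. The saddle point shows 1.90 Å for C2-C7 and 1.62 Å for N4-C2 at the transition state. For what follows on the bonding, charges are IAO charges and bond orders are Wiberg bond orders in the IAO basis, at B3LYP-D3(BJ)/def2-SVP on the data set's geometries. The two bonds of the transfer come with a C2-C7 bond order of 0.52 at the transition state and an N4-C2 bond order of 0.71. The other two edges of the ring have an N4-C9 bond order of 1.57 and a C9-C7 bond order of 1.16. As shares of the change: C2-C7 has made 46% of its change in bond order, and N4-C2 has made 59% of its change in bond order. On average the two forming and breaking bonds stand at 52% of their change in bond order. The charges the calculation gives are a charge of 0.37 e on C2, a charge of -0.28 e on N4 and a charge of -0.14 e on C7.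

Now we need energies, and a convention for them: what follows is electronic energy at B3LYP-D3/TZVP in the gas phase wherever nothing else is named, with each barrier counted from the reactant as the data set optimised it on its own. The RGD1 data set gives the energies, at B3LYP-D3/TZVP; ours, on the set's geometries, are the bond orders and charges, at B3LYP-D3(BJ)/def2-SVP; the set assigned the saddle point to this reaction with a trained classifier, and it reports no path followed from it at a DFT level. The data set lists this step in the opposite direction: the side told here as the reactant is the one that it lists as the product, and the barrier told here is counted from the data set's own energies of the saddle point and of that side. The calculation gives a barrier of 42.7 kcal/mol in electronic energy at B3LYP-D3/TZVP in the gas phase (above the reactant as the data set optimised it on its own). Between the two sides it gives a -8.9 kcal/mol reaction energy in electronic energy at B3LYP-D3/TZVP in the gas phase (between the molecules of the two sides, each as the data set optimised it on its own). For the way back it gives a reverse barrier of 51.7 kcal/mol in electronic energy at B3LYP-D3/TZVP in the gas phase (above the product as the data set optimised it on its own).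

That leaves the verdicts, item by item. On the barrier: the blind forecast of 36.0 kcal/mol for the barrier in electronic energy at B3LYP-D3/TZVP in the gas phase (above the reactant as the data set optimised it on its own) was 6.7 kcal/mol too low. On the breaking bond: the blind forecast of 2.05 Å for C2-C7 at the transition state was 0.15 Å too long, which counts as a hit. On the forming bond: the forecast of 1.95 Å for N4-C2 was 0.33 Å too long. On the look of the saddle point: the blind forecast that the transition state would be central holds: the transition state is central.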